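Which groups sit at the reacting atoms? The reaction as drawn is `C[Si:6](C)(C)[CH2:4][C:3](c1cccc(C#N)c1)=[O:2]>>C[Si:6](C)(C)[O:2][C:3](c1cccc(C#N)c1)=[CH2:4]`. On the left, Si6 carries three methyl groups and is bonded to C4, a methylene carbon. C4 is bonded to C3, the carbonyl carbon, and C3 carries O2 and a benzene ring with a cyano group in the meta position. The step drawn here, read from left to right, is a 1,3-shift of a silyl group from carbon to oxygen.

What is each molecule? The molecule on the left is a ketone with a silyl group on the carbon next to the carbonyl group. The molecule on the right is a silyl enol ether and an isomer of that ketone, and C4 is its methylene end.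

Which bonds differ between the two sides? Si6-O2 is the new bond on the product side. Si6-C4 is gone there, as Si6 passes from C4 to O2. C3-O2 drops to a single bond. C4-C3 rises to a double bond.

What are the neighbours of the reacting atoms on each side? O2 has one neighbour on the left, C3, and two on the right, C3 and Si6. C4 has C3 and Si6 as its heavy neighbours on the left, and C3 alone on the right. The fourth neighbour of Si6, beside the methyl carbons, is C4 on the left and O2 on the right. On the right, C3 is bonded to O2, to C4 and to the ring.

The energies are electronic, in the gas phase; one set of geometries, optimised at B3LYP-D3(BJ)/def2-SVP, serves both levels; by reaction energy is meant the difference between the reactant and the product, each at its lowest located minimum. From M06-2X/def2-TZVP to ωB97M-V/def2-TZVP this step's reaction energy goes from -12.3 kcal/mol to -9.4 kcal/mol: a shift of +2.9 kcal/mol. Over 203 counted steps of this class, the shift has a median of +2.9 kcal/mol, eight of ten from +2.5 kcal/mol to +3.4 kcal/mol; this step, one of those counted, lies inside that span. With a further step of this class in hand, the class's rule gives its reaction energy at ωB97M-V/def2-TZVP as the one at M06-2X/def2-TZVP plus 2.9 kcal/mol; the margin is 0.5 kcal/mol, as far as that span reaches from the median; such a margin covers the move from one level to the other and says nothing of the error left at the second. Worked on this step, -12.3 kcal/mol plus 2.9 kcal/mol makes -9.4 kcal/mol: the value at ωB97M-V/def2-TZVP, to the tenth.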